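Start with the drawing: `C/[CH:2]=[CH:3]\[CH:5]=[CH2:7].CCC[CH:6]=[O:1]>>CCC[C@H:6]1[C@@H:2](C)[CH:3]=[CH:5][CH2:7][O:1]1`. C2 carries a methyl group, C7 is a bare methylene end, and C6 is the aldehyde carbon with its propyl chain, double-bonded to O1. C2-C6 forms and C7-O1 forms, so a ring of six atoms closes. C3-C5 rises to a double bond, while C2-C3, C5-C7 and C6-O1 each drop to a single bond. As drawn, from left to right, this step is a hetero-Diels-Alder reaction of a diene with a heterodienophile.

The forecaster reasoned that an unactivated aliphatic aldehyde and a simple alkyl diene would have a large frontier orbital gap. It reasoned that the methyl group on C2 would press toward the C7 hydrogens in the reactive shape of the diene and would push the barrier up. It argued that the strong carbon-oxygen double bond would make the energy gain smaller than in an all-carbon ring closure. It thought the neighbouring methyl and propyl groups would cost the product a further penalty.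

For the numbers here, unless something else is named, an energy here is an electronic energy at ωB97M-V/def2-TZVP on geometries from B3LYP-D3(BJ)/def2-SVP in the gas phase and a barrier is counted from the separated molecules. The calculation gives a barrier of 32.9 kcal/mol at ωB97M-V/def2-TZVP//B3LYP-D3(BJ)/def2-SVP in the gas phase, in electronic energy, above the separated molecules. The blind forecast of 32.0 kcal/mol for the barrier in electronic energy above the separated molecules at ωB97M-V/def2-TZVP//B3LYP-D3(BJ)/def2-SVP in the gas phase was 0.9 kcal/mol too low, which counts as a hit.

Now take the same saddle point through the other kinds of energy. First comes a barrier of 35.7 kcal/mol at ωB97M-V/def2-TZVP//B3LYP-D3(BJ)/def2-SVP in the gas phase, in electronic energy with zero-point energy, above the separated molecules. Next comes a barrier of 34.4 kcal/mol at ωB97M-V/def2-TZVP//B3LYP-D3(BJ)/def2-SVP in the gas phase, in enthalpy, above the separated molecules. The harmonic free energy gives a barrier of 49.6 kcal/mol at ωB97M-V/def2-TZVP//B3LYP-D3(BJ)/def2-SVP in the gas phase, in free energy (harmonic, 1 atm), above the separated molecules. Treating the low modes differently gives a barrier of 49.9 kcal/mol at ωB97M-V/def2-TZVP//B3LYP-D3(BJ)/def2-SVP in the gas phase, in free energy (low modes after Grimme, 1 atm), above the separated molecules. The standard state of a free energy for dissolved molecules is the fixed concentration at which each species is counted, in place of a fixed gas pressure. On that footing the harmonic treatment gives a barrier of 47.7 kcal/mol at ωB97M-V/def2-TZVP//B3LYP-D3(BJ)/def2-SVP in the gas phase, in free energy (harmonic, 1 M), above the separated molecules. The low-mode treatment then gives a barrier of 48.0 kcal/mol at ωB97M-V/def2-TZVP//B3LYP-D3(BJ)/def2-SVP in the gas phase, in free energy (low modes after Grimme, 1 M), above the separated molecules.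

Now the same geometries at other levels. On the geometries optimised at B3LYP-D3(BJ)/def2-SVP, the saddle point's and those of the minima on both sides, the barrier in electronic energy above the separated molecules in the gas phase comes to 27.5 kcal/mol at B3LYP-D3(BJ)/def2-SVP, 35.7 kcal/mol at B3LYP/6-31G(d), 26.4 kcal/mol at B3LYP-D3(BJ)/6-31G(d), 31.3 kcal/mol at B3LYP-D3(BJ)/def2-TZVP and 32.9 kcal/mol at ωB97M-V/def2-TZVP. Take the geometry's own level as the start for three comparisons. In the first, from B3LYP-D3(BJ)/def2-SVP to B3LYP/6-31G(d)//B3LYP-D3(BJ)/def2-SVP the barrier, counted from the separated molecules, rises by 8.2 kcal/mol; both barriers are in electronic energy in the gas phase. In the second, from B3LYP-D3(BJ)/def2-SVP to B3LYP-D3(BJ)/6-31G(d)//B3LYP-D3(BJ)/def2-SVP the barrier, counted from the separated molecules, falls by 1.1 kcal/mol; both barriers are in electronic energy in the gas phase. In the third, from B3LYP-D3(BJ)/def2-SVP to B3LYP-D3(BJ)/def2-TZVP//B3LYP-D3(BJ)/def2-SVP the barrier, counted from the separated molecules, rises by 3.8 kcal/mol; both barriers are in electronic energy in the gas phase.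

Two continuum models for each of two solvents come last. With the first model, at B3LYP-D3(BJ)/def2-SVP, in electronic energy, a conductor-like polarizable continuum model of toluene in place of the gas phase raises the barrier, counted from the separated molecules, by 1.4 kcal/mol. With the second model, at B3LYP-D3(BJ)/def2-SVP, in electronic energy, the SMD (solvation model based on density) continuum model of toluene in place of the gas phase raises the barrier, counted from the separated molecules, by 1.6 kcal/mol. For the other solvent, at B3LYP-D3(BJ)/def2-SVP, in electronic energy, a conductor-like polarizable continuum model of acetonitrile in place of the gas phase raises the barrier, counted from the separated molecules, by 2.5 kcal/mol. With its second model, at B3LYP-D3(BJ)/def2-SVP, in electronic energy, the SMD (solvation model based on density) continuum model of acetonitrile in place of the gas phase raises the barrier, counted from the separated molecules, by 2.4 kcal/mol.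

The step shows a reaction energy of -21.2 kcal/mol at B3LYP-D3(BJ)/def2-SVP in the gas phase, in electronic energy, between the minima at the two ends of the path. The path gives a reaction energy of -23.3 kcal/mol at ωB97M-V/def2-TZVP//B3LYP-D3(BJ)/def2-SVP in the gas phase, in electronic energy, between the minima at the two ends of the path. The calculation also has a reaction energy of -26.1 kcal/mol at ωB97M-V/def2-TZVP//B3LYP-D3(BJ)/def2-SVP in the gas phase, in electronic energy, between the separate, relaxed molecules of the two sides. The blind forecast of -23.0 kcal/mol for the reaction energy in electronic energy between the separate, relaxed molecules of the two sides at ωB97M-V/def2-TZVP//B3LYP-D3(BJ)/def2-SVP in the gas phase was 3.1 kcal/mol too high.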